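What is the barrier of this step, when I keep seeing it quoted as several different numbers?

Take the step as drawn: `COC(=O)C[N+:7](=[CH2:2])[O-:1].CC(=O)N[CH:3]=[CH2:4]>>COC(=O)C[N:7]1[CH2:2][C@H:3](NC(C)=O)[CH2:4][O:1]1`. In the first molecule, N7 bears a formal positive charge and carries O1, with its formal negative charge, the methylene end C2, and an arm that ends in an ester group. In the second molecule the acetamido group sits on C3, and C4 is a bare methylene end. Two bonds form, C2-C3 and O1-C4, and the product has a ring of five atoms: N7, C2, C3, C4 and O1. C2-N7 and C3-C4 each drop to a single bond.

The step drawn here, read from left to right, is a 1,3-dipolar cycloaddition of a nitrone to an alkene.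

The forecaster reasoned that the ester group would make the nitrone a better acceptor toward the alkene. It reasoned that the donor character of the alkene should help the barrier too. The forecaster argued that two pi bonds would become two sigma bonds, so the step should run strongly downhill.

Now for the numbers, starting with the convention: energies are given in electronic energy at ωB97M-V/def2-TZVP//B3LYP-D3(BJ)/def2-SVP in the gas phase and a barrier is counted from the separated molecules, unless something else is named. For the saddle point the calculation finds a barrier that comes to 10.9 kcal/mol above the separated molecules, in electronic energy at ωB97M-V/def2-TZVP//B3LYP-D3(BJ)/def2-SVP in the gas phase. The blind forecast of 13.5 kcal/mol for the barrier in electronic energy above the separated molecules at ωB97M-V/def2-TZVP//B3LYP-D3(BJ)/def2-SVP in the gas phase turned out 2.6 kcal/mol too high.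

That is one number of several, and each kind of energy brings its own. Zero-point energy is the vibrational energy that a molecule keeps even at absolute zero. With it included, the climb is a barrier that comes to 12.8 kcal/mol above the separated molecules, in electronic energy with zero-point energy at ωB97M-V/def2-TZVP//B3LYP-D3(BJ)/def2-SVP in the gas phase. Enthalpy comes next, with a barrier that comes to 11.9 kcal/mol above the separated molecules, in enthalpy at ωB97M-V/def2-TZVP//B3LYP-D3(BJ)/def2-SVP in the gas phase. Free energy follows, and the same saddle point stands at a barrier that comes to 27.1 kcal/mol above the separated molecules, in free energy (harmonic, 1 atm) at ωB97M-V/def2-TZVP//B3LYP-D3(BJ)/def2-SVP in the gas phase. Treating the low modes differently gives a barrier that comes to 27.4 kcal/mol above the separated molecules, in free energy (low modes after Grimme, 1 atm) at ωB97M-V/def2-TZVP//B3LYP-D3(BJ)/def2-SVP in the gas phase. Changing the standard state as well gives a barrier that comes to 25.5 kcal/mol above the separated molecules, in free energy (low modes after Grimme, 1 M) at ωB97M-V/def2-TZVP//B3LYP-D3(BJ)/def2-SVP in the gas phase.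

Then there is the question of where the count begins. The two partners can also form a complex at the reactant end of the path, and that complex offers a second zero. Counted from it, the step shows a barrier that comes to 20.7 kcal/mol above the complex of the two partners, in electronic energy at ωB97M-V/def2-TZVP//B3LYP-D3(BJ)/def2-SVP in the gas phase. In free energy, the same zero gives a barrier that comes to 23.3 kcal/mol above the complex of the two partners, in free energy (low modes after Grimme, 1 M) at ωB97M-V/def2-TZVP//B3LYP-D3(BJ)/def2-SVP in the gas phase.

Last comes where the step leads. The path has a reaction energy that comes to -23.6 kcal/mol between the minima at the two ends of the path, in electronic energy at ωB97M-V/def2-TZVP//B3LYP-D3(BJ)/def2-SVP in the gas phase. The geometry method gives a reaction energy that comes to -17.4 kcal/mol between the minima at the two ends of the path, in electronic energy at B3LYP-D3(BJ)/def2-SVP in the gas phase. The step also has a reaction energy that comes to -34.4 kcal/mol between the separate, relaxed molecules of the two sides, in electronic energy at ωB97M-V/def2-TZVP//B3LYP-D3(BJ)/def2-SVP in the gas phase. The blind forecast of -29.0 kcal/mol for the reaction energy in electronic energy between the separate, relaxed molecules of the two sides at ωB97M-V/def2-TZVP//B3LYP-D3(BJ)/def2-SVP in the gas phase turned out 5.4 kcal/mol too high.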